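Look at what sits on and next to the reacting atoms in this reaction: `CC(C)(C)[SiH2:8][O:7]/[CH:9]=[CH:2]\[C:5](C)=[O:4]>>CC(C)(C)[SiH2:8][O:4]/[C:5](C)=[CH:2]\[CH:9]=[O:7]`. The silicon, Si8, carries a tert-butyl group and two hydrogens, and on the left it is bound to O7. O7 stands on C9, a carbon with one hydrogen, and C9 is joined by a double bond to C2, which also has one hydrogen. C2 is bonded to C5, and C5 carries a methyl group and the carbonyl oxygen O4.

What changes on the way to the right side? You can read it off the drawing: O4-Si8 forms and O7-Si8 breaks. Along the chain, C5-C2 rises to a double bond and C9-O7 rises to a double bond, while O4-C5 drops to a single bond and C2-C9 drops to a single bond.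

The step drawn here, read from left to right, is a 1,5-shift of a silyl group between the two oxygens of a silyl enol ether of a 1,3-dicarbonyl compound.

So what is open? How high is the barrier, how far does that number differ from level to level, and what does each level say about the reaction energy? The saddle point and the minima on both sides were optimised at B3LYP-D3(BJ)/def2-SVP, and every other level you meet today is a single point on those geometries.

Barriers are counted from the reactant at its lowest located minimum; unless something else is named they are given in electronic energy, in the gas phase, at B3LYP-D3(BJ)/def2-SVP. Begin with the level of the geometries. The calculation gives a barrier in electronic energy above the reactant at its lowest located minimum at B3LYP-D3(BJ)/def2-SVP in the gas phase that comes to 4.7 kcal/mol. For the two sides of the reaction you get a 0.5 kcal/mol reaction energy in electronic energy between the separate, relaxed molecules of the two sides at B3LYP-D3(BJ)/def2-SVP in the gas phase.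

Now stay with one functional and change the basis set: what does B3LYP-D3(BJ)/def2-TZVP give? The barrier there is a barrier in electronic energy above the reactant at its lowest located minimum at B3LYP-D3(BJ)/def2-TZVP//B3LYP-D3(BJ)/def2-SVP in the gas phase that comes to 5.4 kcal/mol. Those single points also yield a 0.6 kcal/mol reaction energy in electronic energy between the separate, relaxed molecules of the two sides at B3LYP-D3(BJ)/def2-TZVP//B3LYP-D3(BJ)/def2-SVP in the gas phase. Set against B3LYP-D3(BJ)/def2-SVP, B3LYP-D3(BJ)/def2-TZVP//B3LYP-D3(BJ)/def2-SVP moves the barrier, counted from the reactant at its lowest located minimum, by 0.7 kcal/mol, which counts as about the same, both in electronic energy in the gas phase.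

Next comes B3LYP/6-31G(d). What do you find there? You find a barrier in electronic energy above the reactant at its lowest located minimum at B3LYP/6-31G(d)//B3LYP-D3(BJ)/def2-SVP in the gas phase that comes to 4.3 kcal/mol. The two sides of the reaction stand at a 0.6 kcal/mol reaction energy in electronic energy between the separate, relaxed molecules of the two sides at B3LYP/6-31G(d)//B3LYP-D3(BJ)/def2-SVP in the gas phase. Set against B3LYP-D3(BJ)/def2-SVP, B3LYP/6-31G(d)//B3LYP-D3(BJ)/def2-SVP moves the barrier, counted from the reactant at its lowest located minimum, by 0.4 kcal/mol, which counts as about the same, both in electronic energy in the gas phase.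

Keep that basis set and take another functional, and you arrive at M06-2X/6-31G(d). Its single points give a barrier in electronic energy above the reactant at its lowest located minimum at M06-2X/6-31G(d)//B3LYP-D3(BJ)/def2-SVP in the gas phase that comes to 4.6 kcal/mol. Beside that barrier stands a 0.8 kcal/mol reaction energy in electronic energy between the separate, relaxed molecules of the two sides at M06-2X/6-31G(d)//B3LYP-D3(BJ)/def2-SVP in the gas phase. Set against B3LYP-D3(BJ)/def2-SVP, M06-2X/6-31G(d)//B3LYP-D3(BJ)/def2-SVP moves the barrier, counted from the reactant at its lowest located minimum, by 0.1 kcal/mol, which counts as about the same, both in electronic energy in the gas phase.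

One level remains, ωB97M-V/def2-TZVP. How does the step look there? Its barrier is a barrier in electronic energy above the reactant at its lowest located minimum at ωB97M-V/def2-TZVP//B3LYP-D3(BJ)/def2-SVP in the gas phase that comes to 4.3 kcal/mol. For the two sides this level has a 1.0 kcal/mol reaction energy in electronic energy between the separate, relaxed molecules of the two sides at ωB97M-V/def2-TZVP//B3LYP-D3(BJ)/def2-SVP in the gas phase. Set against B3LYP-D3(BJ)/def2-SVP, ωB97M-V/def2-TZVP//B3LYP-D3(BJ)/def2-SVP moves the barrier, counted from the reactant at its lowest located minimum, by 0.4 kcal/mol, which counts as about the same, both in electronic energy in the gas phase.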